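`C/[N+:2]([CH2-:1])=[CH:6]\c1ccc(F)cc1.C[C:8]#[CH:5]`

What does exchanging the 4-fluorophenyl group on C6 for a 4-nitrophenyl group do to the step `C/[N+:2]([CH2-:1])=[CH:6]\c1ccc(F)cc1.C[C:8]#[CH:5]>>C[N:2]1[CH2:1][C:8](C)=[CH:5][C@H:6]1c1ccc(F)cc1`, which then becomes `C/[N+:2]([CH2-:1])=[CH:6]\c1ccc([N+](=O)[O-])cc1.C[C:8]#[CH:5]>>C[N:2]1[CH2:1][C:8](C)=[CH:5][C@H:6]1c1ccc([N+](=O)[O-])cc1`?

The answer starts from the drawn structures. The reactant `[CH2-:1]/[N+:2](C)=[CH:6]/c1ccc(F)cc1` has a methyl group on N2, a bare methylene end at C1, and a hydrogen and the aryl ring on C6. Its counterpart `[CH2-:1]/[N+:2](C)=[CH:6]/c1ccc([N+](=O)[O-])cc1` differs in the para group of that ring alone. The partner `[CH:5]#[C:8]C` has a methyl group on C8 and a hydrogen on C5. Two bonds form, C6-C5 and C1-C8, and they close a five-membered ring of N2, C1, C8, C5 and C6. The aryl ring stands directly on C6, an atom that gains a bond, and the fluorine or the nitro group sits at the para position of that ring.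

The forecaster pictured the reactant as a dipole and propyne as its weakly polarized partner. The forecaster judged the para fluorine to be nearly neutral electronically. A para nitro group should pull electron density out of the dipole through the ring. The forecaster expected this to lower the occupied orbital of the dipole and to weaken its interaction with the empty orbital of propyne. It reasoned that the nitro group would also stabilise the starting dipole by taking up part of its negative charge. The distortion toward the transition state should then cost more. The forecaster concluded that the 4-fluorophenyl member would have the lower barrier, and it guessed how wide the gap would be.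

Energies are given in electronic energy at ωB97M-V/def2-TZVP//B3LYP-D3(BJ)/def2-SVP in the gas phase and a barrier is counted from the separated molecules, unless something else is named. The blind forecast that the 4-fluorophenyl member would have the lower barrier holds: the barrier in electronic energy above the separated molecules at ωB97M-V/def2-TZVP//B3LYP-D3(BJ)/def2-SVP in the gas phase for the 4-fluorophenyl member, 0.8 kcal/mol, is lower than that for the 4-nitrophenyl member, 2.7 kcal/mol. On the width of the gap, the blind forecast of 1.5 kcal/mol for the gap by which the 4-fluorophenyl member would lie below the other, both barriers taken in electronic energy above the separated molecules at ωB97M-V/def2-TZVP//B3LYP-D3(BJ)/def2-SVP in the gas phase, came out 0.4 kcal/mol too small, which counts as a hit. From one member to the other, the barrier in electronic energy above the separated molecules at ωB97M-V/def2-TZVP//B3LYP-D3(BJ)/def2-SVP in the gas phase of the 4-nitrophenyl member lies 1.9 kcal/mol above that of the 4-fluorophenyl member. For comparison, the barrier in electronic energy above the separated molecules at B3LYP-D3(BJ)/def2-SVP in the gas phase for the 4-fluorophenyl member, -0.5 kcal/mol, is lower than that for the 4-nitrophenyl member, 1.4 kcal/mol.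

Now the transition states, where the reacting atoms form a ring of five atoms in each member. By bond order is meant the Wiberg bond order in the IAO basis, by charge the IAO charge, at B3LYP-D3(BJ)/def2-SVP. The bonds to ask about are C6-C5, at the atom that bears the aryl ring, and its partner C1-C8. C1-C8 and C6-C5 are about equally far along at the transition state of the 4-fluorophenyl member, and C1-C8 and C6-C5 are about equally far along at the transition state of the 4-nitrophenyl member. The transition state is early in both members. How evenly do the two bonds change? The synchronicity at the transition state of the 4-nitrophenyl member, 0.92, is smaller than that at the transition state of the 4-fluorophenyl member, 0.98. The two members are about the same in the mean share of their change in bond order that the two forming bonds have made, the charge on C6, the charge on C5 and the charge on C8, all at the transition state. At the end of the step, the reaction energy in electronic energy between the separate, relaxed molecules of the two sides at ωB97M-V/def2-TZVP//B3LYP-D3(BJ)/def2-SVP in the gas phase for the 4-nitrophenyl member, -85.9 kcal/mol, is higher than that for the 4-fluorophenyl member, -88.5 kcal/mol.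

One reacting atom remains: C1, the methylene end, which forms its bond to C8. At that atom, the charge on C1 at the transition state of the 4-fluorophenyl member, -0.29 e, is more negative than that at the transition state of the 4-nitrophenyl member, -0.25 e. Does the charge on C1 at the transition state go along with the barrier in this pair? In this pair the lower barrier in electronic energy above the separated molecules at ωB97M-V/def2-TZVP//B3LYP-D3(BJ)/def2-SVP in the gas phase goes with the more negative charge on C1 at the transition state.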